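`COC(=O)C[C:5]#[N+:9][S-:2].COC(=O)[C:6]#[C:7]C(F)(F)F`

Two bonds have to be made in this step, C5-C7 and S2-C6, and none has to break outright. C5-N9 and C7-C6 are drawn as triple bonds on the left and stand as ring bonds on the right.

The reaction as drawn is `COC(=O)C[C:5]#[N+:9][S-:2].COC(=O)[C:6]#[C:7]C(F)(F)F>>COC(=O)C[c:5]1[n:9][s:2][c:6](C(=O)OC)[c:7]1C(F)(F)F`. As drawn, from left to right, this step is a 1,3-dipolar cycloaddition of a nitrile sulfide to an alkyne.

Read the left side atom by atom. In the nitrile sulfide, C5 carries a methylene group, and that methylene group carries a methyl ester. C5 is triply bonded to N9, which bears the formal positive charge, and N9 is joined to S2, which bears the formal negative charge. In the alkyne, C6 and C7 are the two triply bonded carbons: C6 carries a methyl ester and C7 carries the trifluoromethyl group.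

Read the right side the same way. The drawn product holds a five-membered ring of three carbon atoms, one nitrogen atom and one sulfur atom. Going round it, C5 is bonded to N9, N9 to S2, S2 to C6, C6 to C7 and C7 back to C5. The trifluoromethyl group on C7 stands next to the carbon with the methylene arm, and the ester on C6 stands next to S2.

Three things are open: where the transition state lies, how high the barrier is, and how far the two new bonds have come at that point.

Energies and bond orders now enter. Barriers are counted from the complex of the two partners; unless something else is named they are given in electronic energy, in the gas phase, at B3LYP-D3(BJ)/def2-SVP. Charges are IAO charges and bond orders are Wiberg bond orders in the IAO basis. The path has a single stage.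

Where along the stretch of changing bonds does the transition state lie? The transition state comes at 25% of the stretch of the path in which the bonds change.

What do C5-C7 and S2-C6 look like at that point? At 25% of the stretch of the path in which the bonds change the electronic energy at B3LYP-D3(BJ)/def2-SVP in the gas phase is 11.2 kcal/mol above the complex of the two partners, with C5-C7 at 2.38 Å (bond order 0.20), S2-C6 at 2.72 Å (0.21).

How high is the barrier? The climb comes out as an 11.2 kcal/mol barrier in electronic energy above the complex of the two partners at B3LYP-D3(BJ)/def2-SVP in the gas phase. Beside it stands a 12.3 kcal/mol barrier in electronic energy above the complex of the two partners at ωB97M-V/def2-TZVP//B3LYP-D3(BJ)/def2-SVP in the gas phase.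

How far have the two forming bonds come there? The two forming bonds have made 16% of their change in bond order at the transition state, on average: by that measure (under 40% early, over 60% late) it is early; where it lies on the way, in per cent of the stretch, is another measure.

And where do C5-C7 and S2-C6 stand on the way down from the transition state? At 98% of the stretch of the path in which the bonds change the electronic energy at B3LYP-D3(BJ)/def2-SVP in the gas phase is 54.8 kcal/mol below the complex of the two partners, with C5-C7 at 1.48 Å (bond order 1.17), S2-C6 at 1.84 Å (1.11). The point at 98% of that stretch is not the path's end: its energy stands 23.2 kcal/mol above the minimum at the product end of the path. The step has a -78.0 kcal/mol reaction energy in electronic energy between the minima at the two ends of the path at B3LYP-D3(BJ)/def2-SVP in the gas phase. For steps of this kind the more reliable ωB97M-V/def2-TZVP puts the reaction energy about 8 kcal/mol lower than B3LYP-D3(BJ)/def2-SVP does, which would make it about -86 kcal/mol for this step.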